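The question is what it costs to run `CCC(=O)[C@@:1]1(CC)[CH2:3][C:6](=O)[O:5]1>>CCC(=O)[C:1](CC)=[O:5].O=[C:6]=[CH2:3]` and how the atoms stand at the top of the climb. The forecaster could see the structures, the bonds that change, the level and the medium, but it could see no number of the calculation.

The reactant `CCC(=O)[C@@:1]1(CC)[CH2:3][C:6](=O)[O:5]1` holds a four-membered ring. C1 carries an ethyl group and a propanoyl group besides its links to O5 and C3. C6 carries the carbonyl oxygen and is joined to O5 and C3. Two bonds break, C3-C1 and O5-C6, while C3-C6 and C1-O5 each rise to a double bond. The fragments are `CCC(=O)C(=O)CC` and `C=C=O`. The step drawn here, read from left to right, is a [2+2] cycloreversion of a beta-lactone to a ketene and a carbonyl compound.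

The forecaster argued that a ring of this kind should break unevenly, with one bond far along and the other just starting. The forecaster reasoned that stretching C3-C1 should leave positive character at C1, which the lone pairs of O5 could delocalize. It also reasoned that negative character on C3 could spread onto the ring carbonyl. Stretching O5-C6 would instead put negative charge on O5 and positive charge on the acyl carbon, and the forecaster judged that less favourable. The forecaster guessed a length for each of the two bonds, with C3-C1 the more stretched. The forecaster thought that the two stable unsaturated fragments should help, but that a strong carbon-oxygen bond and a carbon-carbon bond would have to be paid for while the new pi bonds were only partly formed. The forecaster guessed a figure for the barrier from that balance. The forecaster concluded that the transition state would be central.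

Now to the calculation. The path runs in one stage, with a single imaginary frequency of 491i cm-1.

The next question is the stretch of the two ring bonds. The optimised structures have C3-C1 measuring 1.55 Å at the reactant end of the path and C3-C1 measuring 2.34 Å at the transition state. The forecast of 2.15 Å for C3-C1 was 0.19 Å too short. The other breaking bond comes with O5-C6 measuring 1.37 Å at the reactant end of the path and O5-C6 measuring 1.74 Å at the transition state. The forecast of 1.85 Å for O5-C6 was 0.11 Å too long, which counts as a hit.

The same two bonds appear in the motion across the top of the climb. C3-C1 makes up 30% of the stretching of the two breaking bonds in the imaginary mode, and O5-C6 makes up 70% of the stretching of the two breaking bonds in the imaginary mode.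

Turning to the electronic structure, charges are IAO charges and bond orders are Wiberg bond orders in the IAO basis, at B3LYP-D3(BJ)/def2-SVP. Of the breaking pair, the bond order of C3-C1 at the transition state, 0.31, is smaller than that of O5-C6, 0.47. The remaining pair of ring bonds has a bond order of 1.38 for C3-C6 at the transition state and a bond order of 1.35 for C1-O5. C3-C1 stands at 69% of its change in bond order, and O5-C6 stands at 55% of its change in bond order. On average the two breaking bonds stand at 62% of their change in bond order, with a synchronicity of 0.89 at the transition state. The blind forecast that the transition state would be central does not hold: the saddle point is late.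

Only the energies remain. What follows is electronic energy at ωB97M-V/def2-TZVP on geometries from B3LYP-D3(BJ)/def2-SVP in the gas phase wherever nothing else is named, with each barrier counted from the reactant at its lowest located minimum. Overall the step carries a 30.6 kcal/mol reaction energy in electronic energy between the separate, relaxed molecules of the two sides at ωB97M-V/def2-TZVP//B3LYP-D3(BJ)/def2-SVP in the gas phase. The climb itself comes next, across five levels. The barrier in electronic energy above the reactant at its lowest located minimum in the gas phase, always with the saddle point and the minima on both sides as optimised at B3LYP-D3(BJ)/def2-SVP, comes to 52.6 kcal/mol at B3LYP-D3(BJ)/def2-SVP, 57.6 kcal/mol at M06-2X/def2-TZVP, 59.7 kcal/mol at ωB97X-D/6-311+G(d,p), 62.2 kcal/mol at ωB97X-D/def2-SVP and 58.2 kcal/mol at ωB97M-V/def2-TZVP. The blind forecast of 50.0 kcal/mol for the barrier in electronic energy above the reactant at its lowest located minimum at ωB97M-V/def2-TZVP//B3LYP-D3(BJ)/def2-SVP in the gas phase was 8.2 kcal/mol too low.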